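`C[Si](C)(C)[C:5](=[CH:8]/[CH:11]=[CH2:3])/[CH:4]=[CH:7]\[CH3:9]`

How much does the group on the middle carbon of a seven-carbon chain matter to a hydrogen travelling from one end of that chain to the other? The trimethylsilyl member is `C=C/C=C(\C=C/C)[Si](C)(C)C`, and the phenyl member is `C=C/C=C(\C=C/C)c1ccccc1`. The two differ in that one group and in nothing else: in one, a silicon atom carrying three methyl groups is attached to C5; in the other, a six-membered carbon ring is attached to C5 through one of its ring atoms. With labels on the reacting atoms, the step in the trimethylsilyl member is `C[Si](C)(C)[C:5](=[CH:8]/[CH:11]=[CH2:3])/[CH:4]=[CH:7]\[CH3:9]>>C[Si](C)(C)[C:5](/[CH:8]=[CH:11]\[CH3:3])=[CH:4]/[CH:7]=[CH2:9]`, and the phenyl member has the same labels: `c1ccc([C:5](=[CH:8]/[CH:11]=[CH2:3])/[CH:4]=[CH:7]\[CH3:9])cc1>>c1ccc([C:5](/[CH:8]=[CH:11]\[CH3:3])=[CH:4]/[CH:7]=[CH2:9])cc1`.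

H9-C9 breaks and H9-C3 forms. Along the chain, C9-C7, C4-C5 and C8-C11 each rise to a double bond, and C7-C4, C5-C8 and C11-C3 each drop to a single bond. The varied group sits on C5. C5 is neither of the two atoms that trade H9, and it is next to neither of them: three bonds separate it from C9, and three separate it from C3. C5 keeps the same three neighbours through the step, with C4-C5 and C5-C8 among the bonds that rearrange. Can a group that far from H9 reach the barrier at all, and which way?

To put a figure on it, energies are given in electronic energy at ωB97M-V/def2-TZVP//B3LYP-D3(BJ)/def2-SVP in the gas phase, unless something else is named, and a barrier is counted from the reactant at its lowest located minimum. For this pair, from the phenyl member to the trimethylsilyl member the barrier in electronic energy above the reactant at its lowest located minimum at ωB97M-V/def2-TZVP//B3LYP-D3(BJ)/def2-SVP in the gas phase goes up by 2.5 kcal/mol, from 27.2 kcal/mol to 29.7 kcal/mol.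

Now to the saddle point of each member. For what happens there, by bond order is meant the Wiberg bond order in the IAO basis, by charge the IAO charge, at B3LYP-D3(BJ)/def2-SVP. C5 sits midway along the chain. The bonds to ask about are H9-C9, the one being lost, and then H9-C3, the new one. With the trimethylsilyl group on C5, has one of these two got further than the other? At the transition state of the trimethylsilyl member, H9-C9 and H9-C3 are about equally far along. And with the phenyl group in that place? At the transition state of the phenyl member, H9-C9 and H9-C3 are about equally far along. Where does the saddle point fall between reactant and product? The transition state is central in both members.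

How far have the bonds come on average, what charge sits on H9, C9 and C3, and how evenly does the bonding change run across the chain? Setting the two saddle points side by side, the two members are about the same in the mean share of their change in bond order that the two forming and breaking bonds have made, the charge on H9, the charge on C9, the charge on C3 and the synchronicity, all at the transition state.

Strip the labels off and the product is the same molecule as the reactant, for each member. Where does the step end, then? The reaction energy in electronic energy between the separate, relaxed molecules of the two sides at ωB97M-V/def2-TZVP//B3LYP-D3(BJ)/def2-SVP in the gas phase for the phenyl member, 0.0 kcal/mol, and that for the trimethylsilyl member, 0.0 kcal/mol, are about the same.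

Finally, the two barriers have a second count, and the barrier in electronic energy above the reactant at its lowest located minimum at B3LYP-D3(BJ)/def2-SVP in the gas phase for the trimethylsilyl member, 22.0 kcal/mol, is higher than that for the phenyl member, 20.8 kcal/mol.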